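The drawn change `Clc1cccc([C@H:6]([CH:9]=[CH2:8])[S:1][C:2]#[N:3])c1>>Clc1cccc(/[CH:6]=[CH:9]/[CH2:8][N:3]=[C:2]=[S:1])c1` turns on two bonds: N3-C8 forms, and S1-C6 breaks. The reactant is an allyl thiocyanate. Its C6 is a stereogenic carbon that carries a hydrogen, a phenyl ring with chlorine meta to C6, the sulfur S1 and the alkene carbon C9. C9 is double-bonded to the terminal methylene carbon C8, which bears no substituent beyond its two hydrogens. S1 is joined to the cyano carbon C2, and C2 is triple-bonded to the terminal nitrogen N3. At the transition state the reacting atoms S1, C2, N3, C8, C9 and C6 form a ring of six atoms. In the same step, C2-S1 rises to a double bond and N3-C2 goes from a triple to a double bond. On the carbon side of the ring, C9-C8 drops to a single bond and C6-C9 rises to a double bond. The product is an isothiocyanate whose N3 sits on the methylene carbon C8, and its new double bond at C6 is drawn (E).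

35 reactions that we have computed ourselves make up a card (the numbers of one class's reactions, counted together) of this reaction's class: each is, as drawn, a [3,3]-sigmatropic rearrangement of an allylic cyanate or thiocyanate to an isocyanate or isothiocyanate; these reactions all start from an allyl thiocyanate; the card takes, of each reaction, the path that forms the new stereogenic double bond in the (E) form. The level is ωB97M-V/def2-TZVP//B3LYP-D3(BJ)/def2-SVP in the gas phase, the energies are electronic, and a barrier counts from the minimum at the reactant end of the path. On the card the middle eight tenths of the barriers run from 22.5 kcal/mol to 25.4 kcal/mol, around a median of 22.8 kcal/mol. On its own members, one left out at a time, the card's estimate errs by 1.0 kcal/mol on the mean and stays within two kcal/mol for 74% of them. Left out in its turn, this reaction is given 22.8 kcal/mol. This reaction's barrier from the calculation itself is 22.7 kcal/mol. That lies inside the span of the card's middle eight tenths. The estimate missed by 0.1 kcal/mol, too high; that is smaller than the card's mean error of 1.0 kcal/mol. At the saddle point, N3-C8: between 2.16 Å and 2.25 Å in eight of ten of the card's reactions, 2.24 Å by the card's estimate, 2.24 Å in the calculation; S1-C6: between 2.60 Å and 2.69 Å in eight of ten of the card's reactions, 2.65 Å by the card's estimate, 2.67 Å in the calculation.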